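Look at the open chain with me. The forecaster thought at once of a ring closure at the two ends of a four-atom chain. Here is the reaction with its labels: `C[C:2](C)=[CH:1]/[N:7]=[C:9](/C)N>>C[C:2]1(C)[CH:1]=[N:7][C:9]1(C)N`.

What can you read off the drawing yourself? In `C[C:2](C)=[CH:1]/[N:7]=[C:9](/C)N` the carbon C2 carries two methyl groups and is doubly bonded to C1. C1 is singly bonded to N7, and N7 is doubly bonded to C9, which carries a methyl group and an amino group. In `C[C:2]1(C)[CH:1]=[N:7][C:9]1(C)N` these four atoms make a ring. C9-C2 forms. C2-C1 drops to a single bond, C1-N7 rises to a double bond, and C9-N7 drops to a single bond. Nothing leaves the molecule.

How did the forecast go on from there? The forecaster reasoned that the two chain ends would have to twist toward each other to join. It reasoned that the open chain should be the happier partner, with its conjugation across four atoms. The amino group on C9 was thought to steady the open form and so to add to the climb. The product, in the forecaster's view, would be a small ring with two fully substituted carbons next to each other. The forecaster concluded that the step should cost energy overall. From that it inferred that the transition state should look like the product. The new bond was expected to be some way along at the saddle point, though still stretched beyond an ordinary single bond. For the barrier the forecaster assumed a value of the usual kind for such a closure, with an extra charge expected for the steadied reactant.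

Now to the calculation. How many stages does the path have? The calculation says that the path has a single stage. Where do the two ends stand at the saddle point? The calculation gives C9-C2 measuring 2.19 Å at the transition state, and then C9-C2 measuring 1.60 Å at the product end of the path. Before we speak of how the bonding is shared out, one convention: by bond order is meant the Wiberg bond order in the IAO basis, by charge the IAO charge, at B3LYP-D3(BJ)/def2-SVP. At the saddle point the calculation finds a bond order of 0.45 for C9-C2 at the transition state and a bond order of 1.26 for C2-C1. Beside these it finds a bond order of 1.62 for C1-N7 and a bond order of 1.22 for C9-N7. How far is the new bond, then? By the calculation, C9-C2 has covered 48% of the way to its product bond order. Do the chain ends take up charge on the way? The calculation gives C9 with a charge of 0.28 e at the reactant end of the path and C2 with a charge of -0.04 e. At the top it gives C9 with a charge of 0.27 e at the transition state and C2 with a charge of -0.05 e.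

Now you need an energy, and with it a second convention: barriers are counted from the minimum at the reactant end of the path; unless something else is named they are given in electronic energy, in the gas phase, at ωB97M-V/def2-TZVP//B3LYP-D3(BJ)/def2-SVP. How high is the climb? The calculation gives that on this one geometry the barrier in electronic energy above the minimum at the reactant end of the path in the gas phase comes to 57.7 kcal/mol at B3LYP-D3(BJ)/def2-SVP, 59.3 kcal/mol at M06-2X/def2-TZVP and 57.2 kcal/mol at ωB97M-V/def2-TZVP. For the step as a whole it gives a reaction energy of 15.6 kcal/mol in electronic energy between the minima at the two ends of the path at ωB97M-V/def2-TZVP//B3LYP-D3(BJ)/def2-SVP in the gas phase.

That leaves the guesses, one at a time. On the distance: the blind forecast of 2.15 Å for C9-C2 at the transition state came out 0.04 Å too short, which counts as a hit. On the look of the saddle point: the blind forecast that the transition state would be late does not hold: this is a central transition state. On the height: the blind forecast of 44.0 kcal/mol for the barrier in electronic energy above the minimum at the reactant end of the path at ωB97M-V/def2-TZVP//B3LYP-D3(BJ)/def2-SVP in the gas phase came out 13.2 kcal/mol too low.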